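What happens in `c1(/[CH:1]=[CH:9]/C(c2cc(oc2C)C)=O)ccc(cc1)O.C1[CH:5]=[CH:8][CH:3]=[CH:6]1.S=C(Nc1cc(C(F)(F)F)cc(C(F)(F)F)c1)NC1CCCCC1>>c1cc(O)ccc1[C@H:1]1[C@H:9](C(=O)c2cc(C)oc2C)[C@@H:5]2C[C@H:6]1[CH:3]=[CH:8]2.N(C(=S)Nc1cc(C(F)(F)F)cc(c1)C(F)(F)F)C1CCCCC1`, how large is the barrier, and how long are the two new bonds at the transition state?

The forecaster thought that the thiourea should stay unchanged and should grip the carbonyl oxygen of the substrate. The forecaster had the drawings, the changing bonds, the method and the questions, and no number.

Look at the drawing with me. C9 carries the carbonyl group and C1 carries the hydroxyphenyl ring. C6 and C5 are the two ends of the diene in the cyclopentadiene. C1-C6 and C9-C5 are new bonds. C9-C1, C6-C3 and C8-C5 each drop to a single bond, and C3-C8 rises to a double bond.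

Now back to the reasoning. The forecaster reasoned that the grip on the oxygen would make the ketone more electron-withdrawing and would lower the acceptor orbital of the substrate. It thought that the largest coefficient of that orbital would sit on C1. It reasoned that C1-C6 should therefore run ahead at the saddle point, with C9-C5 lagging well behind. The forecaster expected the para hydroxyl group to reduce the electrophilicity at C1, but it judged that the carbonyl group and the thiourea should keep the step clearly unsymmetrical. It guessed one length for each new bond on these grounds.

For the barrier, the forecaster reasoned that losing the conjugation between the aryl ring and the ketone would make the substrate a poorer acceptor. The electron-rich furyl ketone and the hydroxyl group should weaken it further. The forecaster expected the reactive cyclopentadiene and the thiourea to help. It also assumed that the diene would lie stacked on the bound substrate, which would remove the advantage of association. The forecaster judged that these effects would balance in one figure for the barrier.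

Now let us turn to the calculation.

The drawing shows a Diels-Alder reaction of an unsaturated carbonyl compound with a thiourea beside it.

OrbMol v2 (a neural network potential) gave the structures and energies. The potential imitates ωB97M-V with def2-TZVPD. Geometries and energies both carry a correction from a small network taught on similar steps at the potential's target DFT level.

The scale is gas-phase electronic energy, from the path's first minimum; at the start of the path the molecules lie together as a single complex.

How high is the climb? The calculation reaches a 20.1 kcal/mol barrier. The blind forecast of 18.0 kcal/mol for the barrier was 2.1 kcal/mol too low. For the energy balance of the step, it has a reaction energy of -18.0 kcal/mol from one end of the path to the other, the products lying together as one complex. The start is one located arrangement of the partners, in one conformer, which need not be the lowest.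

Now the two new bonds. The product shows a C1-C6 length of 1.57 Å in the path's last minimum and C9-C5 at 1.57 Å at the product end of the path. Bond orders are Wiberg's, by GFN2-xTB. The saddle point has a bond order of 1.39 for C9-C1 at the saddle point and a bond order of 1.43 for C6-C3. Beside these stand a bond order of 1.39 for C3-C8 and a bond order of 1.50 for C8-C5. The same structure shows a bond order of 0.37 for C1-C6 and C1-C6 at 2.10 Å at the saddle. The forecast of 2.08 Å for C1-C6 came out 0.02 Å too short. The other new bond has a bond order of 0.25 for C9-C5, with C9-C5 measuring 2.32 Å at the transition state. The forecast of 2.60 Å for C9-C5 turned out 0.28 Å too long. A hydrogen bond that is not drawn joins a hydrogen on nitrogen of the aryl cyclohexyl thiourea to a carbonyl oxygen at all three points. The carbonyl group on the alkene lies away from the diene (exo), and the other approach is not told here.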